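`CC(=O)c1cccc(-[n:5]2[n:1][n:8][c:6](C)[n:2]2)c1`

I start at the ring. It has five atoms: N5, N1, N8, C6 and N2. N5 carries the aryl group, and that aryl ring bears an acetyl group meta to N5. C6 carries a methyl group. N1 and N8 sit side by side and carry no group. That much is fixed.

The reaction as drawn is `CC(=O)c1cccc(-[n:5]2[n:1][n:8][c:6](C)[n:2]2)c1>>CC(=O)c1cccc([N-:5][N+:2]#[C:6]C)c1.[N:1]#[N:8]`. As drawn, from left to right, this step is a loss of dinitrogen from a 2,5-disubstituted tetrazole to a nitrile imine.

I read off what must go. Two bonds break: C6-N8 and N5-N1. N1 and N8 leave as dinitrogen. N2 stays joined to N5 and C6, so a chain of three atoms remains, with the aryl group on N5 and the methyl group on C6.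

The forecaster reasoned that this ring would be robust and that it would need sustained heating to release nitrogen. It expected a barrier above those of ordinary ring-openings. The forecaster mistakenly judged C6-N8 to be the less strongly held of the two bonds, though the N-N bond, N5-N1, is the weaker one. It reasoned that N5-N1 would keep some double-bond character. It expected C6-N8 to stretch first, with N5-N1 following. Both cleavages should belong to one concerted event, with one transition state and no intermediate. The forecaster reasoned that the products would lie above the reactant in electronic energy, so the transition state should be late.

Now I turn to the computed path. The level is B3LYP-D3(BJ)/def2-SVP in the gas phase and the energies are given in electronic energy, unless something else is named; a barrier is counted from the minimum at the reactant end of the path. By bond order is meant the Wiberg bond order in the IAO basis.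

I fix on C6-N8 and N5-N1, and I begin with one point of the path: at 1% of the stretch of the path in which the bonds change the electronic energy at B3LYP-D3(BJ)/def2-SVP in the gas phase is 10.6 kcal/mol above the minimum at the reactant end of the path, with C6-N8 at 1.37 Å (bond order 1.28), N5-N1 at 1.43 Å (1.16).

Do C6-N8 and N5-N1 change together or one after the other? The blind forecast that C6-N8 would change before N5-N1 along the path does not hold: along the path C6-N8 lags behind N5-N1. For the two bonds, N5-N1 is half changed at 32% of the stretch of the path in which the bonds change, and C6-N8 is half changed at 55% of that stretch.

Where does the transition state lie? The transition state lies at 59% of that stretch. The blind forecast that the transition state would be late holds: judged by how far the bond changes have come, the transition state is late.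

How high is that saddle point? The climb comes out as a barrier of 38.1 kcal/mol in electronic energy above the minimum at the reactant end of the path at B3LYP-D3(BJ)/def2-SVP in the gas phase. Beside it stands a barrier of 45.6 kcal/mol in electronic energy above the minimum at the reactant end of the path at ωB97M-V/def2-TZVP//B3LYP-D3(BJ)/def2-SVP in the gas phase. On the height, the blind forecast of 38.0 kcal/mol for the barrier in electronic energy above the minimum at the reactant end of the path at B3LYP-D3(BJ)/def2-SVP in the gas phase was 0.1 kcal/mol too low, which counts as a hit. As for the shape of the profile, the blind forecast that the path would run in one stage holds: the path runs in one stage.

I return to C6-N8 and N5-N1 once more, and the computed path says that at 99% of the stretch of the path in which the bonds change the electronic energy at B3LYP-D3(BJ)/def2-SVP in the gas phase is 24.9 kcal/mol above the minimum at the reactant end of the path, with C6-N8 at 2.44 Å (bond order 0.07), N5-N1 at 2.49 Å (0.07). The point at 99% of that stretch is not the path's end: its energy stands 8.3 kcal/mol above the minimum at the product end of the path. The calculation gives a 16.6 kcal/mol reaction energy in electronic energy between the minima at the two ends of the path at B3LYP-D3(BJ)/def2-SVP in the gas phase.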